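`COC(=O)[c:4]1nc[cH:1][n:5][n:2]1.c1csc([C:7]#[CH:6])c1`

Two carbon-carbon bonds have to be made, C4-C6 and C1-C7, and two ring bonds have to be broken, C4-N2 and N5-C1, in `COC(=O)[c:4]1nc[cH:1][n:5][n:2]1.c1csc([C:7]#[CH:6])c1>>COC(=O)[c:4]1nc[cH:1][c:7](-c2cccs2)[cH:6]1.[N:5]#[N:2]`. The step drawn here, read from left to right, is a Diels-Alder reaction of a triazine or pyridazine with an alkyne in which dinitrogen leaves in the same kinetic step. From the saddle point the path followed at this level leads down to the aromatic ring and dinitrogen and passes the bicyclic adduct's geometry without stopping at a minimum. The triazine is a six-membered ring holding three nitrogens, of which N2 and N5 are bonded to each other. C4 lies between N2 and the third nitrogen and carries a methyl ester group through its carbonyl carbon. C1 carries a hydrogen and lies between N5 and a ring carbon that also carries hydrogen. C4 and C1 stand opposite each other across the ring. The partner is a terminal alkyne: C6 carries a hydrogen, and C7 carries a thiophene ring, joined through the thiophene carbon next to sulfur. This pairing puts the hydrogen-bearing end of the alkyne on the ester-bearing ring carbon and the thiophene-bearing end on C1. N2 and N5 leave as dinitrogen, and N2-N5 ends as its triple bond. C6-C7, the triple bond of the alkyne, becomes a bond of the new ring. The product is a pyridine whose six ring atoms are C4, C6, C7, C1, the remaining ring carbon and the third nitrogen, with C6 lying between the ester-bearing and the thiophene-bearing carbons. Every structure stays as optimised in the gas phase; a solvent model changes the energy alone; barriers are told in electronic energy, at B3LYP-D3(BJ)/def2-SVP; as its zero a barrier has the separated molecules. For this step the calculation gives a barrier of 21.4 kcal/mol in a conductor-like polarizable continuum model of acetonitrile and of 22.4 kcal/mol in the SMD (solvation model based on density) continuum model of acetonitrile, and the shift is +1.0 kcal/mol. Looking at all 208 counted steps of this class, a median shift of +0.9 kcal/mol is found, and a span of +0.4 kcal/mol to +1.4 kcal/mol for eight of ten; this step is one of the counted; it lies within that span. When a further step of the class is taken up, the class's rule gives that step's barrier in the SMD model of acetonitrile as the one in the conductor-like model of acetonitrile plus 0.9 kcal/mol, the margin being 0.5 kcal/mol (so far does the span reach from its median); the margin takes up the spread of the shift: how near a continuum model comes to a real solvent is another matter; the margin of this class is larger than half of its median shift (0.5 kcal/mol against 0.9 kcal/mol): in eight of ten counted steps the barrier shifts the same way, by +0.4 kcal/mol at one end and +1.4 kcal/mol at the other. With this step's own numbers the rule reads 21.4 kcal/mol plus 0.9 kcal/mol, or 22.3 kcal/mol, beside 22.4 kcal/mol computed in the SMD model of acetonitrile; the two lie 0.1 kcal/mol apart, inside the margin; without the 0.9 kcal/mol of the rule the gap is 1.0 kcal/mol.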